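`CN(C)c1ccc([C:9]#[C:3][CH2:2][O:6][CH:5]=[CH2:8])cc1`

The task is to make C8-C9 and to break O6-C2 in `CN(C)c1ccc([C:9]#[C:3][CH2:2][O:6][CH:5]=[CH2:8])cc1>>CN(C)c1ccc([C:9]([CH2:8][CH:5]=[O:6])=[C:3]=[CH2:2])cc1`. The step drawn here, read from left to right, is a propargyl Claisen-type [3,3]-sigmatropic rearrangement to an allene. In the starting material O6 links the methylene carbon C2 to the vinyl carbon C5, C8 is the terminal carbon of that vinyl group, and C9 is the alkyne carbon that carries the ring with the dimethylamino group. In the same step, C5-O6 rises to a double bond, C2-C3 rises to a double bond and C8-C5 drops to a single bond. C3-C9 goes from triple to double as drawn, which leaves an aldehyde at C5 and makes C3 the middle carbon of the allene. In the calculation, the reacting atoms at the transition state form a ring of six atoms.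

A chemist planning this step wants a few things settled. How high is the pass between the two ends? Does that height stay put when it is quoted as another kind of energy? And where does the step land?

First the ground rules for the numbers. Unless the sentence names something else, read every energy as electronic energy at ωB97M-V/def2-TZVP on geometries from B3LYP-D3(BJ)/def2-SVP in the gas phase and every barrier as measured from the reactant at its lowest located minimum. The pass itself comes out as a 34.4 kcal/mol barrier at ωB97M-V/def2-TZVP//B3LYP-D3(BJ)/def2-SVP in the gas phase, in electronic energy, above the reactant at its lowest located minimum. Bring in the zero-point vibrations and the calculation has a 32.3 kcal/mol barrier at ωB97M-V/def2-TZVP//B3LYP-D3(BJ)/def2-SVP in the gas phase, in electronic energy with zero-point energy, above the reactant at its lowest located minimum.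

The enthalpy of activation is the heat content of the saddle point minus that of the reactant, the heat that has to go in at constant pressure to reach the top. This step has a 32.0 kcal/mol barrier at ωB97M-V/def2-TZVP//B3LYP-D3(BJ)/def2-SVP in the gas phase, in enthalpy, above the reactant at its lowest located minimum.

Free energy comes next, with a 33.2 kcal/mol barrier at ωB97M-V/def2-TZVP//B3LYP-D3(BJ)/def2-SVP in the gas phase, in free energy (harmonic, 1 atm), above the reactant at its lowest located minimum. Changing how the low vibrational modes are handled brings a 32.8 kcal/mol barrier at ωB97M-V/def2-TZVP//B3LYP-D3(BJ)/def2-SVP in the gas phase, in free energy (low modes after Grimme, 1 atm), above the reactant at its lowest located minimum. A change of standard state, with the harmonic treatment, gives a 33.2 kcal/mol barrier at ωB97M-V/def2-TZVP//B3LYP-D3(BJ)/def2-SVP in the gas phase, in free energy (harmonic, 1 M), above the reactant at its lowest located minimum. With the low modes handled the other way, that standard state gives a 32.8 kcal/mol barrier at ωB97M-V/def2-TZVP//B3LYP-D3(BJ)/def2-SVP in the gas phase, in free energy (low modes after Grimme, 1 M), above the reactant at its lowest located minimum.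

Last, the landing place. The step ends with a -19.5 kcal/mol reaction energy at ωB97M-V/def2-TZVP//B3LYP-D3(BJ)/def2-SVP in the gas phase, in electronic energy, between the minima at the two ends of the path. The geometry method has a -20.0 kcal/mol reaction energy at B3LYP-D3(BJ)/def2-SVP in the gas phase, in electronic energy, between the minima at the two ends of the path.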